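`C1CN[C@@H:1]([C:5](=[O:3])[NH:7][c:4]2sc(-c3cc(N)cnc3)c(C(C)=O)[n:2]2)CN1`

The bond C5-N7 is the part I watch turn. `C1CN[C@@H:1]([C:5](=[O:3])[NH:7][c:4]2sc(-c3cc(N)cnc3)c(C(C)=O)[n:2]2)CN1` I read outward from it. C5 is a carbonyl carbon: it holds O3 and joins C1, a ring carbon of a piperazine. N7 holds H7 and joins C4 of a thiazole ring. In that ring, C4 sits between the ring sulfur and N2. The thiazole also carries an acetyl group and an aminopyridine ring, both away from the axis. The step is a turn around the carbon-nitrogen bond of an N-aryl amide. The drawing leaves me with questions. Which atom faces O3 at each stage? Does N7 stay in one plane on the way? How far does the axis bond stretch? Does the thiazole ring stay put? What does the trip cost?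

The neural network potential OrbMol v2 supplied energies and structures. I begin with the sides. Before the turn C4 stands on the side of O3, and after the turn H7 does. The torsion angle O3-C5-N7-H7 is about 180° before the turn, 67° in the transition structure and about 10° after the turn. The dihedral angle O3-C5-N7-C4 is about 0° before the turn, -62° at the transition state and about 180° after the turn. At the saddle point C4 and H7 straddle the carbonyl plane and lean toward O3. Now I look at N7 itself. Before the turn the total of the bond angles around N7 is 360°, at the saddle point about 340°, after the turn 359°. I turn to the lengths. At the saddle point C5-N7 is 1.46 Å; it is 1.37 Å before the turn and 1.38 Å after the turn. C5-O3 goes from 1.22 Å before the turn to 1.20 Å at the transition state and to 1.21 Å after the turn. C5-C1 measures 1.51 Å at the transition state, against 1.53 Å before the turn and 1.53 Å after the turn. Then I check the thiazole ring. The group joined through C4-N7 turns as well. The twist about C4-N7 (zero when flat) reads about 35° at the saddle, against about 0° before the turn and about 35° after the turn. The potential mimics ωB97M-V in def2-TZVPD. I come to the cost last.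

Counting starts at the starting form, with gas-phase electronic energy, unless said otherwise. I read a climb of 17.5 kcal/mol in electronic energy to the saddle point and a free energy barrier of 16.9 kcal/mol at 298 K (low modes after Grimme). The barrier is that of one starting conformer. The end lies 6.0 kcal/mol above the start in electronic energy. The free energy of the step at 298 K comes to 5.4 kcal/mol. I note a barrier of 11.5 kcal/mol in electronic energy for the way back. Only one of the two paths over the top was followed.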